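`O=c1o[cH:1][cH:2][cH:7][c:4]1Cl.c1coc([C:6]#[CH:8])c1>>O=C1O[C@@H:1]2[CH:2]=[CH:7][C@@:4]1(Cl)[C:6](c1ccco1)=[CH:8]2`

`O=c1o[cH:1][cH:2][cH:7][c:4]1Cl.[CH:6]#[CH:8]>>O=C1O[C@@H:1]2[CH:2]=[CH:7][C@@:4]1(Cl)[CH:6]=[CH:8]2`

As drawn, from left to right, either reaction is a Diels-Alder reaction of a 2-pyrone with an alkyne.

One change between the two drawings: C6 of the alkyne carries a 2-furyl group in the 2-furyl member and a hydrogen in the hydrogen member. Everything else in the reactants is shared. The diene partner in both is the pyrone, a six-membered ring with one ring oxygen and a lactone carbonyl. Chlorine sits on C4, the carbon next to the carbonyl carbon. C1 is the ring carbon bonded to the ring oxygen; C2 and C7 lie between C1 and C4. The alkyne in the hydrogen member is plain acetylene; in the 2-furyl member it is a terminal alkyne attached to a furan ring through the carbon next to the furan oxygen.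

Note for later: two bonds form, C4-C6 and C1-C8, and no bond breaks as drawn. Around them the drawn bonds shift: C6-C8 goes from triple to double, C7-C2 rises to a double bond, and C4-C7 and C2-C1 each drop to a single bond. The changed group sits directly on a reacting atom, C6, which gains a bond to C4; C8 keeps its hydrogen in both members.

Both products are bicyclic lactones with C1 and C4 as bridgeheads, joined by three bridges: C2 and C7; C8 and C6; and the ester's oxygen and carbonyl carbon. Chlorine stays on C4. In the 2-furyl member's product, the furan ring stands on C6, next to C4.

Either member's barrier starts from the separated molecules; at 1.0 kcal/mol or less a gap counts as too close to call; both media use one set of geometries, optimised in the gas phase; every barrier below is an electronic energy at B3LYP-D3(BJ)/def2-SVP.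

In the gas phase the barrier is 13.5 kcal/mol for the 2-furyl member and 17.9 kcal/mol for the hydrogen member; between the two lies a gap of 4.4 kcal/mol, the 2-furyl member being the lower.

For the 2-furyl member the barrier in a conductor-like polarizable continuum model of acetonitrile is 14.4 kcal/mol, for the hydrogen member it is 19.2 kcal/mol; the 2-furyl member's is the lower by 4.8 kcal/mol.

From the gas phase to the conductor-like model of acetonitrile the 2-furyl member's barrier moves by +0.9 kcal/mol and the hydrogen member's by +1.3 kcal/mol; the gap, the hydrogen member's barrier less the 2-furyl member's, goes from +4.4 kcal/mol to +4.8 kcal/mol: a move of 0.4 kcal/mol.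

Among 550 counted pairs that 320 reactions of the class form, the same change of medium moves a barrier by 1.2 kcal/mol in the median and a pair's gap by 0.5 kcal/mol, sizes without sign; eight of ten gaps move by 0.9 kcal/mol or less; taken over the 355 pairs whose gap is called in the gas phase: the same order in the conductor-like model of acetonitrile in 319, the other order in none, too close to call in 36; this pair is among those counted.

As for a further pair of this class, take the gap in the gas phase as the estimate of the gap in the conductor-like model of acetonitrile, usually to within 0.9 kcal/mol; a barrier by itself moves by 1.2 kcal/mol in the median, at least twice as far as a gap (0.5 kcal/mol); the 0.9 kcal/mol comes from the spread of the gaps' moves and says nothing of the error of the continuum model.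

With 0.4 kcal/mol, the move of this pair's gap lies within the allowance of 0.9 kcal/mol; the 2-furyl member has the lower barrier in the gas phase and in the conductor-like model of acetonitrile alike: the order holds.

How often such an estimate holds was counted on some computed cases of the class; for further cases it may hold less often.

Outside that comparison, on the same geometries, the more reliable ωB97M-V/def2-TZVP gives gas-phase barriers of 21.4 kcal/mol for the 2-furyl member and 21.9 kcal/mol for the hydrogen member. By those values the two barriers are too close to rank. In acetonitrile, by the same solvent shifts as above, they become 22.3 kcal/mol for the 2-furyl member and 23.2 kcal/mol for the hydrogen member, so there the two barriers are too close to rank.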